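Student: In `[CH2:4]=[S+:8][O-:7].C[C:5](C)=[CH:6]c1ncco1>>C[C:5]1(C)[O:7][S:8][CH2:4][C@@H:6]1c1ncco1`, what sits at the reacting atoms, and which bonds change between them?

Tutor: Take the alkene `C[C:5](C)=[CH:6]c1ncco1` to begin with. Its C5 carries two methyl groups, and its C6 carries one hydrogen and an oxazole ring, attached through the ring carbon that lies between the ring nitrogen and the ring oxygen. The partner `[CH2:4]=[S+:8][O-:7]` has a methylene end at C4, a central S8 with a positive formal charge, and O7 with a negative formal charge. As drawn, from left to right, this step is a 1,3-dipolar cycloaddition of a sulfine (a thiocarbonyl oxide) to an alkene. The bond C4-C6 forms at the methylene end of the sulfine, and O7-C5 forms at the alkene carbon with the two methyl groups. C6-C5 drops to a single bond, and C4-S8 drops to a single bond. The product `C[C:5]1(C)[O:7][S:8][CH2:4][C@@H:6]1c1ncco1` carries no formal charges, and its ring holds C5, O7, S8, C4 and C6. In that ring, C6 is a stereocentre, bearing the oxazole ring and one hydrogen. Every barrier is taken from the separated molecules; all barriers rest on electronic energies from B3LYP-D3(BJ)/def2-SVP; nothing was optimised in a solvent model: the gas-phase geometries are kept, and the energy in such a model is computed on them as they are. From the gas phase to a conductor-like polarizable continuum model of toluene this step's barrier goes from 8.1 kcal/mol to 9.2 kcal/mol; that makes a shift of +1.1 kcal/mol. Taking the 492 counted steps of the class together, the barrier shifts by a median of +1.3 kcal/mol, in eight of ten steps by +0.7 kcal/mol to +1.9 kcal/mol; this step belongs to those counted and lies within that span. If a further step of this class is in question, the barrier in the gas phase plus 1.3 kcal/mol serves as the estimate of the one in the conductor-like model of toluene, the margin being 0.6 kcal/mol, the farthest that the span runs from its median; the margin takes up the spread of the shift: how near a continuum model comes to a real solvent is another matter. For the step at hand, 8.1 kcal/mol plus 1.3 kcal/mol gives 9.4 kcal/mol; in the conductor-like model of toluene the calculation finds 9.2 kcal/mol, so that 0.2 kcal/mol lies between the two, inside the margin; with nothing added the gap would be 1.1 kcal/mol. A basis as small as def2-SVP describes oxidised sulfur poorly. With the geometries unchanged, a better level, ωB97M-V/def2-TZVP, gives this step a gas-phase barrier of 18.3 kcal/mol.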